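How high is the barrier when a manganese hydride hands its hydrogen to a ketone? We turn to the drawing: `CC(C)(O)C[C:3](c1ccc2c(c1)C(C)(C)CO2)=[O:4].[MnH:6]<-1<-2(<-[C-]#[O+])(<-[NH:7](CC[P:8]2(C(C)C)C(C)C)CC[P:5]1(C(C)C)C(C)C)<-[C-]#[O+]>>CC(C)(O)C[C@@H:3](c1ccc2c(c1)C(C)(C)CO2)[O-:4].[Mn+:6]<-1<-2(<-[P:8](CC[NH:7]2CC[P:5]1(C(C)C)C(C)C)(C(C)C)C(C)C)(<-[C-]#[O+])<-[C-]#[O+]`

The step is a hydride transfer from manganese to a carbonyl carbon, which gives an ion pair. As drawn, C3-H6 forms, and Mn6-H6 breaks. The source of structures and energies is the neural network potential OrbMol v2. At the start Mn6 bears two carbon monoxide ligands and an amine pincer with two diisopropylphosphino arms. We also read H6 on Mn6, H7 on N7, and a ketone whose C3 carries O4, an aryl ring fused to an oxygen-bearing ring, and a chain ending in a tertiary alcohol. The two molecules form one complex at the start.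

The forecaster had the drawing, the kind of step, the method and a note on the starting form, and no number. The forecaster judged the hydride strongly activated, with both phosphine arms and the amine pushing electron density onto the metal and the carbonyl ligands withdrawing only some of it. It reasoned that the ketone carbon was a somewhat weakened electrophile, with an ether oxygen para to it on the ring and a bulky chain beside it. It expected the amine proton and the pendant hydroxyl each to donate a hydrogen bond to O4 as charge built, steadying both the saddle point and the ion pair. From a pre-organised, hydrogen-bonded start, it expected a moderate barrier. It judged the step mildly uphill, as losing the metal-hydride bond cost more than the new carbon-hydrogen bond and the electrostatics repaid. It reasoned that an uphill step implied a somewhat late saddle point, with H6 well stretched from Mn6.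

Now we turn to what the calculation finds. We read the moving hydrogen first: C3-H6 is 1.61 Å at the saddle point, and Mn6-H6 is 1.75 Å in the transition structure. On C3-H6 at the saddle point the forecaster gave 1.50 Å, which is 0.11 Å too short, and the guess of 1.80 Å for Mn6-H6 at the transition state was 0.05 Å too long. The angle Mn6-H6-C3 is 143° at the transition state. O4···H7 is 1.85 Å in the transition structure, and at the saddle point N7-H7 stands at 1.03 Å. O4-C3 is 1.26 Å at the saddle. Mn6-N7 is 2.13 Å at the transition state, and Mn6-P5 stands at 2.32 Å in the transition structure. At the transition state Mn6-P8 is 2.28 Å.

OrbMol v2 approximates ωB97M-V/def2-TZVPD, and a small network trained at that level on similar steps corrected the electronic energies. The complex was computed as a singlet throughout. Energies are gas-phase electronic energy, counted from the first minimum. We arrive at a barrier of 11.5 kcal/mol. The start is one located arrangement of the partners, in one conformer, which need not be the lowest. The forecast of 12.0 kcal/mol for the barrier proved 0.5 kcal/mol too high. The step ends 7.0 kcal/mol above its start, which leaves a return barrier of 4.5 kcal/mol. For end minus start the forecast stood at 6.0 kcal/mol, 1.0 kcal/mol too low. Zero-point energy is missing from the electronic energies, and a hydrogen moves in this step.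

At the end H7 is still on N7 and holds O4, and the two ions lie together as a pair. Though it is not drawn, at the end H6 is still held by Mn6 as well. Bond lengths at the start and the end are left out, as too few were checked. The other steps of the cycle were not calculated.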